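`C[C:6]#[N+:1][O-:3].CCN(C)[C:4]#[N:2]`

The ring in which the bonds change has five atoms, C4, O3, N1, C6 and N2, and the step as drawn is `C[C:6]#[N+:1][O-:3].CCN(C)[C:4]#[N:2]>>CCN(C)[c:4]1[o:3][n:1][c:6](C)[n:2]1`.

The step drawn here, read from left to right, is a 1,3-dipolar cycloaddition of a nitrile oxide to a cyano group.

What are the two molecules on the left? `C[C:6]#[N+:1][O-:3]` is the nitrile oxide: C6 is triply bonded to N1, N1 bears the formal positive charge, and O3, bonded to N1, bears the formal negative charge. `CCN(C)[C:4]#[N:2]` is the partner with the cyano group, in which C4 is triply bonded to N2.

What stands on the right? `CCN(C)[c:4]1[n:2][c:6](C)[n:1][o:3]1` is one neutral molecule, an oxadiazole, with a formal charge on neither N1 nor O3.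

Which bonds are new? Two bonds form. C6-N2 joins the carbon of the nitrile oxide to the nitrogen of the cyano group, and O3-C4 joins the oxygen of the nitrile oxide to the carbon of the cyano group.

What is gone? The drawing breaks no bond outright. C6-N1 and N2-C4 are triple bonds on the left; on the right each is a ring bond, double in one way of drawing the ring.

What sits at the reacting atoms? N2 and O3 bear no group beyond the atoms of the ring. C6 bears a methyl group, and C4 bears the amine nitrogen with its ethyl and methyl groups.

Both reaction energies are differences between the separate, relaxed molecules of the two sides, product side less reactant side; a single level serves throughout, B3LYP-D3(BJ)/def2-SVP in the gas phase, for geometries and harmonic frequencies too; the class is one in which two molecules become one.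

The correction of this step is +4.5 kcal/mol: its reaction energy is -64.8 kcal/mol in electronic energy and -60.3 kcal/mol with zero-point energy.

Zero-point energy is what vibrations hold even at absolute zero; where two molecules join, part of their translation and rotation turns into new vibrations, which add to the product side's zero-point energy.

Class aside, over 22,029 computed steps in which two molecules become one, none larger than 28 non-hydrogen atoms, the median correction is +4.5 kcal/mol, four in five from +3.4 kcal/mol to +5.6 kcal/mol; without a class to go by, the estimate is the electronic reaction energy plus 4.5 kcal/mol, give or take 1.1 kcal/mol. That count is mostly of cycloadditions, though, and a whole class of any kind can lie outside its margin.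

Among 66 counted steps of this class the median correction is +4.1 kcal/mol; +3.7 kcal/mol to +5.3 kcal/mol holds four in five; this step's own correction lies inside that range.

On a further step of the class the estimate of the reaction energy with zero-point energy is its electronic reaction energy plus 4.1 kcal/mol, give or take 1.2 kcal/mol, that range's farthest reach from its median; it is the correction's spread that the margin measures: how accurate the reaction energy is at this level is another matter.

On this step the rule by the count of molecules gives -60.3 kcal/mol, which is the computed value to the tenth.

The class's rule yields -64.8 kcal/mol plus 4.1 kcal/mol, that is -60.7 kcal/mol, and leaves 0.4 kcal/mol to the computed -60.3 kcal/mol: inside the class's margin of 1.2 kcal/mol; of the two the rule by the count of molecules lands nearer.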